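`[CH:2]#[N+:8][CH2-:9].Brc1ccc([C:6]#[CH:1])cc1>>Brc1ccc([C:6]2=[CH:1][CH:2]=[N:8][CH2:9]2)cc1`

`c1ccc([C:2]#[N+:8][CH2-:9])cc1.Brc1ccc([C:6]#[CH:1])cc1>>Brc1ccc([C:6]2=[CH:1][C:2](c3ccccc3)=[N:8][CH2:9]2)cc1`

Read from left to right, both reactions drawn here are of one class: each is a 1,3-dipolar cycloaddition of a nitrile ylide to an alkyne.

The single change between the two structures is the group on C2: the hydrogen member carries a hydrogen atom there, and the phenyl member carries a phenyl ring. In both members the nitrile ylide reacts through C2, N8 and C9. As drawn, C2 is joined to N8 by a triple bond, N8 bears a formal positive charge, and C9, a methylene end, bears a formal negative charge. The partner is the same molecule in both members, a terminal alkyne. Its C1 carries a hydrogen atom, and its C6 is bonded to a benzene ring with a bromine atom in the para position. Two bonds form in each reaction, C2-C1 and C9-C6, and no bond breaks as drawn. C1-C6 is a triple bond in the alkyne and a double bond in the product. The phenyl ring of the phenyl member is attached directly to C2, an atom that gains a bond. Each product is a neutral five-membered ring of C6, C1, C2, N8 and C9, with one double bond between C1 and C6 and another between C2 and N8. C9 remains a methylene group in the ring, and the bromophenyl group stays on C6. C2 bears hydrogen in the product of the hydrogen member and phenyl in that of the phenyl member.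

One set of geometries, from B3LYP-D3(BJ)/def2-SVP, serves both levels; the kind of energy and the medium stay the same throughout: electronic energy, in the gas phase; both members' barriers are counted from the separated molecules; a gap is called only where it is larger than 1.0 kcal/mol.

The hydrogen member comes to a barrier of 5.6 kcal/mol at B3LYP-D3(BJ)/def2-SVP, the phenyl member to one of 4.1 kcal/mol; the gap is 1.5 kcal/mol, and the lower barrier is the phenyl member's.

The hydrogen member's barrier stands at 8.5 kcal/mol and the phenyl member's at 7.9 kcal/mol at ωB97M-V/def2-TZVP; the gap, 0.6 kcal/mol, is too close to call.

The change from B3LYP-D3(BJ)/def2-SVP to ωB97M-V/def2-TZVP moves the hydrogen member's barrier by +2.9 kcal/mol and the phenyl member's by +3.8 kcal/mol; the gap between the two, counted as the phenyl member's barrier less the hydrogen member's, changes from -1.5 kcal/mol to -0.6 kcal/mol, by 0.9 kcal/mol.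

Among 136 counted pairs that 153 reactions of the class form, barriers move by 2.8 kcal/mol in the median, gaps by 0.5 kcal/mol, each taken without its sign; in eight of ten pairs the gap moves by 0.7 kcal/mol at most; 99 of the pairs have a gap that is called at B3LYP-D3(BJ)/def2-SVP: at ωB97M-V/def2-TZVP the order is kept in 71 of these, turned round in none and too close to call in 28; the count holds this pair too.

Where a further pair of the class comes in, the gap at ωB97M-V/def2-TZVP is estimated as the gap at B3LYP-D3(BJ)/def2-SVP, plus or minus 0.7 kcal/mol in eight cases of ten; against a gap's 0.5 kcal/mol, a barrier's own median move is 2.8 kcal/mol: twice as much or more; none of these numbers says how accurate either level is.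

This pair's own move of the gap, 0.9 kcal/mol, lies beyond the 0.7 kcal/mol of eight in ten; the order of the two is called at B3LYP-D3(BJ)/def2-SVP and too close to call at ωB97M-V/def2-TZVP.

How often such an estimate holds was counted on some computed cases of the class; for further cases it may hold less often.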